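Look first at the single bond joining two rings, the axis in all three molecules you asked me to compare. Each shows the passage of two joined aromatic rings through one plane. Keep that axis in view as you read each drawing, and begin each time with the four atoms beside it. Both energies and geometries stem from the neural network potential OrbMol v2.

Take `[CH2:4]([c:1]1c(nc[cH:2][c:5]1-[c:8]1[cH:7]ccc[c:3]1F)Cl)NS(=O)(c1cc(C(F)(F)F)cc(C(F)(F)F)c1)=O`, case A. Its axis, C5-C8, joins a pyridine ring to a benzene ring. The pyridine ring also holds a chlorine atom beside its ring nitrogen, and a side arm runs through a sulfonamide group out to a third ring, a benzene ring carrying two trifluoromethyl groups. Around C5-C8 of case A, C2 bears a hydrogen, C1 bears a methylene carbon, C7 bears a hydrogen and C3 bears a fluorine. Now pair those atoms across the axis. Going through the plane brings C1 of case A past C7 and C2 past C3. In the first minimum the twist of one ring against the other of case A is about 55°, at the transition state 9°, in the second minimum about 80°. Where C1 of case A passes C7, the nearest approach is H4···H7 at 1.73 Å.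

Next comes `[cH:12]1[c:13]([n:10](c2ccc(C(C)(C(NC(C)(C)C)=O)C)cc21)[CH2:15]C(NC(C)(C)C)=O)-[c:9]1[c:14](F)cc(F)c[cH:11]1`, case B. Here the axis, C13-C9, links the pyrrole half of an indole to a benzene ring. An amide arm ending in a tert-butyl group leaves the indole nitrogen, and the benzene half of the indole holds a second amide arm with a tert-butyl group of its own. Of the four atoms beside the axis of case B, C14 bears a fluorine, C11 bears a hydrogen, N10 bears a methylene carbon and C12 bears a hydrogen. Going through the plane brings N10 of case B past C11 and C12 past C14. The twist about C13-C9 of case B reads 1° in the transition structure, against about 65° in the first minimum and about 60° in the second minimum. Where N10 of case B passes C11, the nearest approach is H15···H11 at 1.89 Å.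

Last is `O=c1[nH]c(=O)ccn1CCC(=O)N1CCC(CC1)[CH2:20][c:23]1[n:18](-[c:17]2[c:24](ccc[cH:21]2)F)[c:22](=O)[nH]n1`, case C. Its axis, N18-C17, starts from a ring nitrogen of a triazolone and ends in a benzene ring. Away from the axis, a piperidine ring leads through an amide and a short chain to a uracil ring. Next to the axis of case C, C24 bears a fluorine, C21 bears a hydrogen, C23 bears a methylene carbon and C22 bears a carbonyl oxygen. Going through the plane brings C23 of case C past C21 and C22 past C24. At the transition state the angle between the two ring planes of case C comes to 2°; it is about 75° in the first minimum and about 80° in the second minimum. Where C23 of case C passes C21, the nearest approach is H20···H21 at 1.92 Å.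

That brings us to your question: how do the barriers rank? Counting starts at the starting minimum, with gas-phase electronic energy. The first two profiles give a climb of 13.0 kcal/mol to the saddle point for case A and a saddle point 6.2 kcal/mol above the start for case B. The third profile gives a climb of 18.2 kcal/mol to the saddle point for case C. Each barrier comes from one starting conformer only. The step of case A ends 1.2 kcal/mol above its start. The potential approximates ωB97M-V/def2-TZVPD. The end of case B lies at 0.7 kcal/mol against the start, which counts as level. One transition state was computed for each molecule, and others may exist. The end minus the start of case C is 0.1 kcal/mol, too little to call one the lower. These are different molecules, so a gap in barrier need not come from the axis alone. With those points in hand, here is the answer to your question. The barriers rise in the order case B, case A, case C.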